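`CC(C)[C:8]([O:4][N:9]=O)=[CH2:2]`

Four atoms, C2, C8, O4 and N9, form the ring in which the bonds change at the saddle point. In the reactant `CC(C)[C:8]([O:4][N:9]=O)=[CH2:2]` the carbon C8 carries an isopropyl group, a double bond to the methylene carbon C2, and the oxygen O4, which is in turn bound to the nitrogen N9 of a nitroso unit. In the product `CC(C)[C:8](=[O:4])[CH2:2][N:9]=O` the same nitrogen sits on C2. Reading one drawing against the other gives the changes. C2-N9 forms. O4-N9 breaks. C8-C2 drops to a single bond. C8-O4 rises to a double bond. The nitroso unit thus passes from the oxygen to the carbon two atoms away, and the whole reaction reads `CC(C)[C:8]([O:4][N:9]=O)=[CH2:2]>>CC(C)[C:8](=[O:4])[CH2:2][N:9]=O`.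

The saddle point and the two minima next to it were optimised at B3LYP-D3(BJ)/def2-SVP in the gas phase, and every other level enters as a single point on those structures. How high is the barrier for this migration? What does a change of level do to that number, and what is the share of the dispersion term in it?

An energy needs its convention, which is this: barriers are counted from the minimum at the reactant end of the path; unless something else is named they are given in electronic energy, in the gas phase, at B3LYP-D3(BJ)/def2-SVP.

The shifts come ahead of the barriers themselves. The level nearest in name to that of the geometries has the same basis set and lacks the dispersion correction; here, at B3LYP-D3(BJ)/def2-SVP, in electronic energy, the D3(BJ) dispersion term lowers the barrier, counted from the minimum at the reactant end of the path, by 1.1 kcal/mol. Next stands a level with another functional and a triple-zeta basis set: set against B3LYP-D3(BJ)/def2-SVP, M06-2X/def2-TZVP//B3LYP-D3(BJ)/def2-SVP raises the barrier, counted from the minimum at the reactant end of the path, by 8.0 kcal/mol, both in electronic energy in the gas phase. The remaining level shares that basis set, and set against B3LYP-D3(BJ)/def2-SVP, ωB97M-V/def2-TZVP//B3LYP-D3(BJ)/def2-SVP raises the barrier, counted from the minimum at the reactant end of the path, by 6.7 kcal/mol, both in electronic energy in the gas phase.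

Now the barriers in the same order. For the migration of N9 from O4 to C2 the calculation finds that, with the saddle point and the minima on both sides kept as optimised at B3LYP-D3(BJ)/def2-SVP, the barrier in electronic energy above the minimum at the reactant end of the path in the gas phase comes to 15.9 kcal/mol at B3LYP-D3(BJ)/def2-SVP, 17.1 kcal/mol at B3LYP/def2-SVP, 24.0 kcal/mol at M06-2X/def2-TZVP and 22.6 kcal/mol at ωB97M-V/def2-TZVP.

What remains is the energy between the two ends of the path. The level of the geometries yields a reaction energy of -12.7 kcal/mol in electronic energy between the minima at the two ends of the path at B3LYP-D3(BJ)/def2-SVP in the gas phase. With the dispersion term left out, the result is a reaction energy of -11.9 kcal/mol in electronic energy between the minima at the two ends of the path at B3LYP/def2-SVP//B3LYP-D3(BJ)/def2-SVP in the gas phase. The third level in the series has a reaction energy of -14.4 kcal/mol in electronic energy between the minima at the two ends of the path at M06-2X/def2-TZVP//B3LYP-D3(BJ)/def2-SVP in the gas phase. The series closes with a reaction energy of -13.6 kcal/mol in electronic energy between the minima at the two ends of the path at ωB97M-V/def2-TZVP//B3LYP-D3(BJ)/def2-SVP in the gas phase.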